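Cyanomethyl member: `CC[C:1](C)=[N+:9]=[N-:2].N#CC[C:4]#[CH:7]>>CC[C@:1]1(C)[N:9]=[N:2][CH:7]=[C:4]1CC#N`. (Methoxycarbonyl)methyl member: `CC[C:1](C)=[N+:9]=[N-:2].COC(=O)C[C:4]#[CH:7]>>CC[C@@:1]1(C)[N:9]=[N:2][CH:7]=[C:4]1CC(=O)OC`. Taken from left to right as drawn, each of the two reactions is a 1,3-dipolar cycloaddition of a diazo compound to an alkyne.

One change separates the two: the group on C4 is cyanomethyl in the cyanomethyl member and (methoxycarbonyl)methyl in the (methoxycarbonyl)methyl member. The left-hand side of each reaction holds two separate molecules. One is the same diazo compound in both members: C1 bears a methyl and an ethyl group and is joined to N9, with N2 at the end of the chain; N9 carries the positive formal charge and N2 the negative one. The other is a terminal alkyne, with C7 as the end carbon, which has its hydrogen, and C4 as the inner carbon, which has the varied group. The right-hand side holds one molecule, a ring of five atoms, running C1, N9, N2, C7, C4 and back to C1. Two bonds are new: C1-C4 and N2-C7. No bond is gone outright. C1-N9 drops to a single bond, C4-C7 drops to a double bond, and the formal charges are gone. On the left-hand side the varied group sits on C4, an alkyne carbon; on the right-hand side it sits on C4 again, now a ring carbon with the new bond to C1. In both places it stands directly on an atom whose bonds change, attached through its methylene carbon.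

Neither the kind of energy nor the medium changes: each number is an electronic reaction energy in the gas phase; for both members the reaction energy is taken between the separate, relaxed molecules of the two sides, right-hand side less left-hand side; which member has the lower, that is the more negative, reaction energy is said only for differences above 1.0 kcal/mol; reactants and products keep the structures optimised at B3LYP-D3(BJ)/def2-SVP, at whichever level their energy is computed. The cyanomethyl member's reaction energy at B3LYP-D3(BJ)/def2-SVP amounts to -59.5 kcal/mol, the (methoxycarbonyl)methyl member's to -59.6 kcal/mol; neither is named as the lower, since 0.1 kcal/mol is too close to call. For the reaction energy at B3LYP-D3(BJ)/def2-TZVP the calculation returns -54.5 kcal/mol for the cyanomethyl member and -53.4 kcal/mol for the (methoxycarbonyl)methyl member: the cyanomethyl member is lower in reaction energy by 1.1 kcal/mol. The difference, the (methoxycarbonyl)methyl member's reaction energy less the cyanomethyl member's, is itself a reaction energy: that of a formal exchange, the (methoxycarbonyl)methyl member's reaction run forwards and the cyanomethyl member's run backwards. The step from B3LYP-D3(BJ)/def2-SVP to B3LYP-D3(BJ)/def2-TZVP changes the reaction energy of the cyanomethyl member by +5.0 kcal/mol and that of the (methoxycarbonyl)methyl member by +6.2 kcal/mol; the difference reads -0.1 kcal/mol at B3LYP-D3(BJ)/def2-SVP and +1.1 kcal/mol at B3LYP-D3(BJ)/def2-TZVP and so changes by 1.2 kcal/mol. For 566 counted pairs from 491 reactions of the class, a pair's difference changes by a median of 0.6 kcal/mol, against 5.3 kcal/mol for a reaction energy alone, both as sizes; in eight pairs out of ten the change is 1.2 kcal/mol or less; a lower member can be named at B3LYP-D3(BJ)/def2-SVP in 448 pairs: at B3LYP-D3(BJ)/def2-TZVP the same member is lower in 390, the other in 3, and the call is too close in 55; the pairs counted for the class include this pair. If a further pair from the class is to be judged, estimate the difference at B3LYP-D3(BJ)/def2-TZVP by the one at B3LYP-D3(BJ)/def2-SVP; eight times out of ten the two lie within 1.2 kcal/mol; the lower member stays the lower in 390 of 448 pairs that can be ranked; one reaction energy alone shifts by 5.3 kcal/mol in the median, at least double the 0.6 kcal/mol of a difference; the accuracy of either level is not what these counts test. In this pair the difference changes by 1.2 kcal/mol, within the rule's 1.2 kcal/mol; the call is too close at B3LYP-D3(BJ)/def2-SVP; at B3LYP-D3(BJ)/def2-TZVP the lower reaction energy belongs to the cyanomethyl member.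

How often such an estimate holds was counted on some computed cases of the class; for further cases it may hold less often.

B3LYP-D3(BJ)/def2-TZVP puts the reaction energies too high: on the same geometries ωB97M-V/def2-TZVP gives -62.8 kcal/mol for the cyanomethyl member and -61.9 kcal/mol for the (methoxycarbonyl)methyl member.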